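Question: what happens along the path of the reaction `C[C:2](C)=[N+:5]=[N-:8].C[C:1]#[C:9]C1OCCO1>>C[C:2]1(C)[N:5]=[N:8][C:9](C2OCCO2)=[C:1]1C`, read from left to right?

In the diazo partner `C[C:2](C)=[N+:5]=[N-:8]`, C2 carries two methyl groups and no hydrogen atom. C2 is joined to N5, which bears the positive formal charge, and N5 is joined to N8, which bears the negative one. In the alkyne `C[C:1]#[C:9]C1OCCO1`, C1 carries a methyl group. C9 carries a ring with two oxygen atoms, bound through the carbon that stands between those oxygens.

The step drawn here, read from left to right, is a 1,3-dipolar cycloaddition of a diazo compound to an alkyne.

The product `C[C:2]1(C)[N:5]=[N:8][C:9](C2OCCO2)=[C:1]1C` shows where the atoms go. The carbon end C2 is bonded to C1, the carbon with the methyl group, and the nitrogen end N8 is bonded to C9, the carbon with the oxygen ring. So two bonds form, C2-C1 and N8-C9, and a ring of five atoms closes: C2, N5, N8, C9 and C1. As drawn, C2-N5 drops to a single bond and C1-C9 drops to a double bond. N5 and N8 are linked by a double bond on both sides of the arrow, and the formal charges are gone from the product as drawn. C2 keeps its two methyl groups, C1 its methyl group and C9 its oxygen ring.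

For the calculation, the level is B3LYP-D3(BJ)/def2-SVP in the gas phase, the energies are given in electronic energy and a barrier is counted from the complex of the two partners, unless something else is named. Throughout, by bond order is meant the Wiberg bond order in the IAO basis, by charge the IAO charge. The path runs in one stage.

The atoms to look at on the path are C2 and C1, and N8 and C9: once 26% of the stretch of the path in which the bonds change lies behind, the electronic energy at B3LYP-D3(BJ)/def2-SVP in the gas phase has come to 17.3 kcal/mol above the complex of the two partners; C2-C1 measures 2.41 Å (bond order 0.20), N8-C9 measures 2.34 Å (0.19).

Where does the transition state lie? The transition state lies at 32% of the stretch of the path in which the bonds change.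

How far have the bond changes come there? Judged by how far the bond changes have come at the transition state, 25% on average (under 40% early, over 60% late), the transition state is early; the per cent of the stretch says where it lies on the way, which is another measure.

How high does it stand? The calculation finds a barrier that comes to 17.7 kcal/mol in electronic energy above the complex of the two partners at B3LYP-D3(BJ)/def2-SVP in the gas phase. Beside it stands a barrier that comes to 18.1 kcal/mol in electronic energy above the complex of the two partners at ωB97M-V/def2-TZVP//B3LYP-D3(BJ)/def2-SVP in the gas phase.

Then, beyond the transition state, C2-C1 and N8-C9 are the bonds to look at again: once 96% of the stretch of the path in which the bonds change lies behind, the electronic energy at B3LYP-D3(BJ)/def2-SVP in the gas phase has come to 32.8 kcal/mol below the complex of the two partners; C2-C1 measures 1.60 Å (bond order 0.94), N8-C9 measures 1.57 Å (0.97).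

The path goes on beyond the point at 96% of that stretch: the energy there is still 17.6 kcal/mol above the minimum at the product end of the path. The step has a -50.4 kcal/mol reaction energy in electronic energy between the minima at the two ends of the path at B3LYP-D3(BJ)/def2-SVP in the gas phase.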